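`Clc1cccc([C:1]#[N+:7][O-:9])c1.CO[C:8]#[CH:2]`

How does exchanging the methyl group on C8 for a methoxy group alter the barrier of this ring-forming step, and what differs between the two transition states?

Both reactions start from the same molecule, `[O-:9][N+:7]#[C:1]c1cccc(Cl)c1`, and both join it to a terminal alkyne, forming the same two bonds, C1-C8 and O9-C2. For the methoxy member the reaction is `Clc1cccc([C:1]#[N+:7][O-:9])c1.CO[C:8]#[CH:2]>>CO[c:8]1[c:1](-c2cccc(Cl)c2)[n:7][o:9][cH:2]1`. The methyl member carries a methyl group in the place of the methoxy group, and nothing else in the drawing changes. The group that varies sits directly on C8, an atom of the forming bond C1-C8. C2, the carbon of the forming bond O9-C2, stands next to C8. How high is the barrier in each member? How long is each forming bond at the transition state? And where does each step end?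

Unless the sentence names something else, read every energy as electronic energy at ωB97M-V/def2-TZVP on geometries from B3LYP-D3(BJ)/def2-SVP in the gas phase and every barrier as measured from the separated molecules. In the calculation, from the methyl member to the methoxy member the barrier in electronic energy above the separated molecules at ωB97M-V/def2-TZVP//B3LYP-D3(BJ)/def2-SVP in the gas phase goes down by 1.1 kcal/mol, from 16.8 kcal/mol to 15.7 kcal/mol. For comparison, the barrier in electronic energy above the separated molecules at B3LYP-D3(BJ)/def2-SVP in the gas phase for the methyl member, 13.1 kcal/mol, is higher than that for the methoxy member, 11.0 kcal/mol.

Now the transition states, where the five atoms C1, N7, O9, C2 and C8 form a ring in both members. Bond orders are Wiberg bond orders in the IAO basis, at B3LYP-D3(BJ)/def2-SVP. The optimised structures start the inquiry at C1-C8, the bond on the carbon that carries the varied group: the methoxy member shows lengths of 2.24 Å for C1-C8 and 2.33 Å for O9-C2 at the transition state of the methoxy member, and the methyl member shows lengths of 2.25 Å for C1-C8 and 2.26 Å for O9-C2 at the transition state of the methyl member. The two members are about the same in the C1-C8 distance, the mean share of their change in bond order that the two forming bonds have made and the synchronicity, all at the transition state. Turning to O9-C2, O9-C2 at the transition state of the methoxy member, 2.33 Å, is longer than that bond at the transition state of the methyl member, 2.26 Å. Setting the two forming bonds of one structure side by side, at the transition state of the methyl member, C1-C8 and O9-C2 are about equally far along. Along the path, the transition state is early in both members.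

Both members end in a five-membered ring, and the methoxy product is `COc1conc1-c1cccc(Cl)c1`. For the energy of the whole step, the reaction energy in electronic energy between the separate, relaxed molecules of the two sides at ωB97M-V/def2-TZVP//B3LYP-D3(BJ)/def2-SVP in the gas phase for the methyl member, -81.9 kcal/mol, is higher than that for the methoxy member, -88.0 kcal/mol.

In this pair, does the O9-C2 distance at the transition state go along with the barrier?

In this pair the lower barrier in electronic energy above the separated molecules at ωB97M-V/def2-TZVP//B3LYP-D3(BJ)/def2-SVP in the gas phase goes with the longer O9-C2 distance at the transition state.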